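`[H]/N=C(\C[CH:5](C)C)[C:6](=O)[OH:3]`

Four bonds are at issue in this case. C5-C6 forms and O3-H5 forms, while C5-H5 breaks and C6-O3 breaks. The starting material is `[H]/N=C(\C[CH:5](C)C)[C:6](=O)[OH:3]`, an imino acid in which the imine carbon carries a carboxyl group on one side and a methylene group on the other. That methylene group is joined to C5, a carbon that bears two methyl groups and the hydrogen H5. C6 is the carboxyl carbon, and O3 is the oxygen of its hydroxyl group. The products are `[H]/N=C1\C[C:5](C)(C)[C:6]1=O` and water, `[OH2:3]`. In the organic product C5 is bonded to C6, so a carbocycle of four members has closed, made up of the imine carbon, the methylene carbon, C5 and C6. The carbonyl oxygen stays on C6, and the imine now stands outside the ring. The water molecule is assembled from the hydroxyl group of the acid and the hydrogen that C5 gives up.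

The reacting atoms C5, H5, O3 and C6 form a ring of four atoms at the transition state. The drawn structures leave several matters open. How high does the energy stand along such a path? Where on the path does the transition state lie? Does the hydrogen leave C5 as it arrives at O3, or are these separate events?

Two conventions are needed for what comes next. For the energies, unless something else is named, an energy here is an electronic energy at B3LYP-D3(BJ)/def2-SVP in the gas phase, and a barrier is counted from the minimum at the reactant end of the path. For the bonding, bond orders are Wiberg bond orders in the IAO basis and charges are IAO charges.

The path can now be taken from the reactant end. The thing to look at near the start of the stretch is the hydroxyl group on C6 and its distance from the hydrogen on C5. In the computed path, 26% into the stretch of the path in which the bonds change, the electronic energy at B3LYP-D3(BJ)/def2-SVP in the gas phase stands at 61.4 kcal/mol above the minimum at the reactant end of the path; C5-C6 is 2.24 Å long (bond order 0.07), O3-H5 is 1.68 Å long (0.05), C5-H5 is 1.09 Å long (0.75), C6-O3 is 1.74 Å long (0.67).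

The next matter is the position of the saddle point, and the calculation finds that the transition state lies at 42% of the stretch of the path in which the bonds change. By the same measure, judged by how far the bond changes have come, the transition state is central. The height of that point is the path's own barrier: the climb comes out as a barrier of 87.8 kcal/mol in electronic energy above the minimum at the reactant end of the path at B3LYP-D3(BJ)/def2-SVP in the gas phase. A single-point energy on the same geometries returns a barrier of 89.6 kcal/mol in electronic energy above the minimum at the reactant end of the path at ωB97M-V/def2-TZVP//B3LYP-D3(BJ)/def2-SVP in the gas phase.

Beyond the saddle point the attention moves to the two fragments that are to separate. What remains to be seen is how the water molecule stands relative to C6, and what the distance is between the two carbons that close the ring. On the product side, 75% into the stretch of the path in which the bonds change, the electronic energy at B3LYP-D3(BJ)/def2-SVP in the gas phase stands at 66.0 kcal/mol above the minimum at the reactant end of the path; C5-C6 is 1.91 Å long (bond order 0.70), O3-H5 is 0.97 Å long (0.83), C5-H5 is 2.13 Å long (0.02), C6-O3 is 2.10 Å long (0.16).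

There remains the question of the hydrogen transfer, which concerns the bond that H5 gives up and the bond that it takes on. On the course of the whole change, along the path the bonds change in one stage. For the pair of bonds to H5 the analysis of the path is explicit: along the path C5-H5 and O3-H5 change together.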